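`C1CO[B:5]([CH2:2][C:7]#[CH:4])O1.C[CH:6]=[O:8]>>C[C@H:6]([CH:4]=[C:7]=[CH2:2])[O:8][B:5]1OCCO1`

`C1CO[B:5]([CH2:2][C:7]#[CH:4])O1.[CH2:6]=[O:8]>>C1CO[B:5]([O:8][CH2:6][CH:4]=[C:7]=[CH2:2])O1`

The pair shown is made of two reactions of a single class: each time, from left to right as drawn, a propargylboration of an aldehyde, in which the far end of the triple bond takes the carbonyl carbon over a ring of six.

Single change between the two: C6 carries a methyl group in the methyl member and a hydrogen in that place in the hydrogen member. Left-hand side of each: two separate molecules. One is the boron compound, the same in both members, with B5 in a five-membered ring of boron, two oxygens and two carbons, and with the chain C2, C7, C4 attached to B5 through C2. C7 and C4 share the triple bond, and C4 is the terminal carbon. The other molecule is the carbonyl partner, acetaldehyde in the methyl member and formaldehyde in the hydrogen member, with C6 doubly bonded to O8. Right-hand side of each: one molecule, with an allene chain C2, C7, C4 joined to C6 through C4, and with O8 bonded to B5. For both members, C4-C6 forms and B5-O8 forms. C2-B5 breaks. O8-C6 drops to a single bond, C7-C2 rises to a double bond, and C4-C7 is triple on the left and double on the right. The varied group sits directly on C6 on both sides, and C6 is an atom whose bonds change.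

Neither the kind of energy nor the level changes: each number is an electronic reaction energy at B3LYP-D3(BJ)/def2-SVP; in the solvent model no structure is relaxed again: reactants and products stand as optimised in the gas phase; either member's reaction energy is a difference between the separate, relaxed molecules of the two sides: right-hand side less left-hand side; lower means further towards the negative; at 1.0 kcal/mol or less apart, two reaction energies are too close to call.

For the reaction energy in the gas phase the calculation returns -45.6 kcal/mol for the methyl member and -51.0 kcal/mol for the hydrogen member; the two differ by 5.4 kcal/mol, with the hydrogen member the lower.

The reaction energies in a conductor-like polarizable continuum model of acetonitrile are -41.7 kcal/mol (the methyl member) and -48.3 kcal/mol (the hydrogen member): the hydrogen member is lower in reaction energy by 6.6 kcal/mol.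

On paper, the hydrogen member's reaction forwards and the methyl member's backwards add up to an exchange, whose energy is the hydrogen member's reaction energy less the methyl member's.

On going from the gas phase to the conductor-like model of acetonitrile the reaction energy of the methyl member shifts by +3.9 kcal/mol, the one of the hydrogen member by +2.7 kcal/mol; that takes the difference from -5.4 kcal/mol to -6.6 kcal/mol: a change of 1.2 kcal/mol.

Within the class (37 counted pairs from 41 reactions), by size, reaction energies shift by 3.5 kcal/mol in the median and differences change by 0.4 kcal/mol; eight in ten differences change by no more than 0.8 kcal/mol; for the 26 pairs that can be ranked in the gas phase, the ranking in the conductor-like model of acetonitrile is the same in 26, reversed in none and too close to call in none; this pair was itself counted for the class.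

For one more pair from the class, the difference in the gas phase is kept as the estimate in the conductor-like model of acetonitrile, with 0.8 kcal/mol either way covering eight cases out of ten; the lower member stays the lower in 26 of 26 pairs that can be ranked; one reaction energy alone shifts by 3.5 kcal/mol in the median, at least double the 0.4 kcal/mol of a difference; what is measured is the change of medium, not the error of the continuum model.

The rule, applied to this pair, misses by 1.2 kcal/mol, outside the 0.8 kcal/mol allowed; the hydrogen member stays the lower member, in the gas phase and in the conductor-like model of acetonitrile.

How often such an estimate holds was counted on some computed cases of the class; for further cases it may hold less often.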